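`Fc1ccccc1[C:5]#[N+:4][S-:1].C[C:8]#[C:9]CO>>C[c:8]1[s:1][n:4][c:5](-c2ccccc2F)[c:9]1CO`

`Fc1ccccc1[C:5]#[N+:4][S-:1].CS[C:9]#[C:8]C>>CS[c:9]1[c:5](-c2ccccc2F)[n:4][s:1][c:8]1C`

Taken from left to right as drawn, the one reaction is a 1,3-dipolar cycloaddition of a nitrile sulfide to an alkyne and so is the other.

Same in both: the left-hand side of the hydroxymethyl member and of the methylthio member holds the nitrile sulfide, with a fluorophenyl ring on C5 and the chain C5, N4, S1, plus an alkyne whose C8 carries a methyl group. N4 has a formal plus charge there and S1 a formal minus charge. The right-hand side of each member is one molecule with no formal charges, built on a five-membered ring. Round that ring: S1, N4, C5, C9, C8.

Two bonds are new on the right-hand side, C5-C9 and S1-C8. C5-N4 and C9-C8 are triple bonds on the left-hand side; on the right-hand side both are ring bonds, so those two triple bonds are gone.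

The one group that changes sits on C9. In the hydroxymethyl member it is a hydroxymethyl group, attached through its carbon; in the methylthio member it is a methylthio group, attached through its sulfur. On the left-hand side it stands on the alkyne carbon C9, directly on an atom whose bonds change. On the right-hand side it stands on that same atom, now a ring carbon bonded to C5 and C8.

The same structures, optimised at B3LYP-D3(BJ)/def2-SVP, are used for both kinds of energy, and the harmonic frequencies come from that level; a difference of 1.0 kcal/mol or less is too close to call; above that, the lower reaction energy is the more negative or less positive one; the level B3LYP-D3(BJ)/def2-SVP and the gas phase are common to the four reaction energies; one definition serves both members: right-hand side less left-hand side, taken between the separate, relaxed molecules of the two sides; the conditions behind a free energy are an ideal gas at 1 atm for each molecule, and 298.15 K; a product that is one molecule has less free motion than the two reactants had, and only the free energy counts that loss of entropy.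

In electronic energy the hydroxymethyl member shows a reaction energy of -80.4 kcal/mol, the methylthio member one of -77.7 kcal/mol: the hydroxymethyl member is lower in reaction energy by 2.7 kcal/mol.

The reaction energies in free energy are -60.2 kcal/mol (the hydroxymethyl member) and -58.7 kcal/mol (the methylthio member), so that the hydroxymethyl member lies 1.5 kcal/mol lower.

On paper, the methylthio member's reaction forwards and the hydroxymethyl member's backwards add up to an exchange, whose energy is the methylthio member's reaction energy less the hydroxymethyl member's.

From electronic energy to free energy, +20.2 kcal/mol is the shift of the hydroxymethyl member's reaction energy and +19.0 kcal/mol that of the methylthio member's; the difference was +2.7 kcal/mol and becomes +1.5 kcal/mol: a change of 1.2 kcal/mol.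

In this class, where 363 pairs of 281 reactions are counted, by size, reaction energies shift by 16.9 kcal/mol in the median and differences change by 0.3 kcal/mol; eight in ten differences change by no more than 0.8 kcal/mol; ranking is possible in electronic energy for 186 pairs: in free energy the ranking comes out the same in 170, opposite in none, too close to call in 16; this pair was itself counted.

Looking ahead to the next pair of this class, carry the difference in electronic energy over unchanged; eight times out of ten the difference in free energy lies within 0.8 kcal/mol of that; the lower member stays the lower in 170 of 186 pairs that can be ranked; the 0.3 kcal/mol of a difference compares with 16.9 kcal/mol for a reaction energy on its own: at least double; the counts compare one setting with the other and give no verdict on the harmonic treatment.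

This pair: a change of 1.2 kcal/mol in the difference, outside the 0.8 kcal/mol that covers eight pairs in ten; the hydroxymethyl member stays the lower member, in electronic energy and in free energy.

How often such an estimate holds was counted on some computed cases of the class; for further cases it may hold less often.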